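Reading the groups off the drawing: `CC(=O)/[CH:6]=[N+:5](/C)[O-:9].c1cncc(C[C:3]#[CH:8])c1>>CC(=O)[C@@H:6]1[N:5](C)[O:9][CH:8]=[C:3]1Cc1cccnc1`. C6 carries an acetyl group and one hydrogen, and it is double-bonded to N5, which holds a methyl group and O9. N5 has the formal positive charge, O9 the formal negative one. In the other molecule, C3 and C8 are the two ends of the triple bond: C8 carries one hydrogen, and C3 carries a methylene group that links it to a pyridine ring. Across the arrow, two bonds form, C6-C3 and O9-C8, while C6-N5 drops to a single bond and C3-C8 to a double bond.

As drawn, from left to right, this step is a 1,3-dipolar cycloaddition of a nitrone to an alkyne.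

The saddle point and the minima on both sides were optimised at B3LYP-D3(BJ)/def2-SVP, and each other level in these notes is a single point on those geometries. At the saddle point the reacting atoms form a ring of five atoms, and the carbonyl group on C6 is s-trans. Still open: how high is the barrier on the way to the product, and how far does that number differ from level to level? And how much energy lies between the two sides?

Unless something else is named, an energy here is an electronic energy at B3LYP-D3(BJ)/def2-SVP in the gas phase and a barrier is counted from the separated molecules.

Shifts first, one single point at a time. Start with the level that has the basis set 6-31G(d) in its name and no dispersion term: set against B3LYP-D3(BJ)/def2-SVP, B3LYP/6-31G(d)//B3LYP-D3(BJ)/def2-SVP raises the barrier, counted from the separated molecules, by 10.0 kcal/mol; both barriers are in electronic energy in the gas phase. The next single point keeps that basis set: set against B3LYP-D3(BJ)/def2-SVP, B3LYP-D3(BJ)/6-31G(d)//B3LYP-D3(BJ)/def2-SVP moves the barrier, counted from the separated molecules, by 0.8 kcal/mol: the two values count as about the same; both barriers are in electronic energy in the gas phase. Then comes another functional with another basis set: set against B3LYP-D3(BJ)/def2-SVP, PBE0-D3(BJ)/def2-TZVP//B3LYP-D3(BJ)/def2-SVP raises the barrier, counted from the separated molecules, by 3.7 kcal/mol; both barriers are in electronic energy in the gas phase. The last single point stays on the basis set of the geometry's own level: set against B3LYP-D3(BJ)/def2-SVP, ωB97X-D/def2-SVP//B3LYP-D3(BJ)/def2-SVP raises the barrier, counted from the separated molecules, by 2.6 kcal/mol; both barriers are in electronic energy in the gas phase.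

And the barrier itself? With the saddle point and the minima on both sides kept as optimised at B3LYP-D3(BJ)/def2-SVP, the barrier in electronic energy above the separated molecules in the gas phase comes to 4.4 kcal/mol at B3LYP-D3(BJ)/def2-SVP, 14.4 kcal/mol at B3LYP/6-31G(d), 3.6 kcal/mol at B3LYP-D3(BJ)/6-31G(d), 8.1 kcal/mol at PBE0-D3(BJ)/def2-TZVP and 7.0 kcal/mol at ωB97X-D/def2-SVP.

Now the reaction energy, in the same order of levels. The optimised structures give a -51.1 kcal/mol reaction energy between the separate, relaxed molecules of the two sides, in electronic energy at B3LYP-D3(BJ)/def2-SVP in the gas phase. The first single point shows a -43.5 kcal/mol reaction energy between the separate, relaxed molecules of the two sides, in electronic energy at B3LYP/6-31G(d)//B3LYP-D3(BJ)/def2-SVP in the gas phase. The second comes out with a -52.6 kcal/mol reaction energy between the separate, relaxed molecules of the two sides, in electronic energy at B3LYP-D3(BJ)/6-31G(d)//B3LYP-D3(BJ)/def2-SVP in the gas phase. The third has a -52.1 kcal/mol reaction energy between the separate, relaxed molecules of the two sides, in electronic energy at PBE0-D3(BJ)/def2-TZVP//B3LYP-D3(BJ)/def2-SVP in the gas phase. The last single point yields a -57.2 kcal/mol reaction energy between the separate, relaxed molecules of the two sides, in electronic energy at ωB97X-D/def2-SVP//B3LYP-D3(BJ)/def2-SVP in the gas phase.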